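`C[C:5](C)=[N+:1]=[N-:2].C/[CH:9]=[CH:4]/C>>C[C:5]1(C)[N:1]=[N:2][C@H:4](C)[C@H:9]1C`

`C[C:5](C)=[N+:1]=[N-:2].C/[CH:4]=[CH:9]/C=O>>C[C:5]1(C)[N:1]=[N:2][C@@H:4](C)[C@@H:9]1C=O`

As drawn, from left to right, either reaction is a 1,3-dipolar cycloaddition of a diazo compound to an alkene.

What stays the same in both reactions is the diazo compound, `C[C:5](C)=[N+:1]=[N-:2]`: C5 carries two methyl groups and a double bond to N1, and N1, with a formal positive charge, is doubly bonded to the terminal N2, which bears the formal negative charge. Its partner in each case is a trans alkene with the double bond C9-C4, and C4 carries a methyl group. In both members two bonds form, C5-C9 and N2-C4, and no bond breaks. C5-N1 drops to a single bond, and C9-C4 drops to a single bond.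

The one group that is changed stands on C9, which is an end of the new bond C5-C9: the alkene of the methyl member, `C/[CH:9]=[CH:4]/C`, has a methyl group there, and the alkene of the formyl member, `C/[CH:4]=[CH:9]/C=O`, has a formyl group. The products are rings of five atoms, running C5, N1, N2, C4, C9, with a nitrogen-nitrogen double bond, two methyl groups on C5 and a methyl group on C4. C9 bears a methyl group in the product of the methyl member, `C[C:5]1(C)[N:1]=[N:2][C@H:4](C)[C@H:9]1C`, and the intact formyl group in the product of the formyl member, `C[C:5]1(C)[N:1]=[N:2][C@@H:4](C)[C@@H:9]1C=O`.

No structure is optimised anew for the other kind of energy: geometries and harmonic frequencies are those of B3LYP-D3(BJ)/def2-SVP; the zero of both barriers is the separated molecules; all barriers here come from one level, B3LYP-D3(BJ)/def2-SVP, in the gas phase; a gap is called only where it is larger than 1.0 kcal/mol; a free energy here means 298.15 K and an ideal gas at 1 atm for every molecule; two freely moving molecules have become one body at the saddle point, which trades translation and rotation for vibration, and the free energy counts this trade where the electronic energy does not.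

In electronic energy, the methyl member has a barrier of 12.2 kcal/mol and the formyl member one of 5.3 kcal/mol; between the two lies a gap of 6.9 kcal/mol, the formyl member being the lower.

In free energy the barrier is 26.3 kcal/mol for the methyl member and 20.2 kcal/mol for the formyl member; the gap is 6.1 kcal/mol, and the lower barrier is the formyl member's.

Between electronic energy and free energy the two barriers move by +14.1 kcal/mol (the methyl member) and +14.9 kcal/mol (the formyl member): the gap (the formyl member's barrier less the methyl member's) goes from -6.9 kcal/mol to -6.1 kcal/mol and so moves by 0.8 kcal/mol.

Taking the counted pairs of the class together, 122 pairs of 139 reactions, the same change of the kind of energy moves a barrier by 13.7 kcal/mol in the median and a pair's gap by 0.5 kcal/mol, sizes without sign; eight of ten gaps move by 1.0 kcal/mol or less; counted over the 102 pairs whose gap is called in electronic energy: the same order in free energy in 99, the other order in none, too close to call in 3; this pair is one of those counted.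

With a further pair of the class in view, what the gap is in electronic energy serves as the estimate in free energy, and 1.0 kcal/mol is what eight of ten keep within; against a gap's 0.5 kcal/mol, a barrier's own median move is 13.7 kcal/mol: twice as much or more; how true the harmonic treatment is lies outside these numbers.

Worked on this pair: a move of 0.8 kcal/mol, within the 1.0 kcal/mol that eight of ten keep; the formyl member has the lower barrier in electronic energy and in free energy alike: the order holds.

How often such an estimate holds was counted on some computed cases of the class; for further cases it may hold less often.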